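As drawn, `[CH2:8]=[N+:4]([O-:1])CC` carries an ethyl group on N4, a bare methylene end at C8 and the negatively charged oxygen O1, with the positive formal charge on N4. Its partner `[CH2:5]=[CH:3]C(N)=O` has a primary amide group on C3, while C5 is an unsubstituted methylene end.

Which bonds must change to reach `CC[N:4]1[CH2:8][CH2:5][C@H:3](C(N)=O)[O:1]1`? C8-C5 forms and O1-C3 forms. C8-N4 drops to a single bond, and C5-C3 drops to a single bond as well. The product holds a ring made of O1, N4, C8, C5 and C3, with the amide group on the carbon next to oxygen. At the saddle point the reacting atoms form a ring of five atoms, in the exo arrangement, with the amide carbonyl group s-cis to the reacting C5-C3 double bond.

How high is the saddle point, and against what is its height taken? A convention has to come before any value: what follows is electronic energy at ωB97M-V/def2-TZVP on geometries from B3LYP-D3(BJ)/def2-SVP in the gas phase wherever nothing else is named, with each barrier counted from the separated molecules.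

Under that convention the calculation finds a barrier in electronic energy above the separated molecules at ωB97M-V/def2-TZVP//B3LYP-D3(BJ)/def2-SVP in the gas phase that comes to 7.4 kcal/mol.

What does the vibrational ground state do to this value? With it included, the same saddle point has a barrier in electronic energy with zero-point energy above the separated molecules at ωB97M-V/def2-TZVP//B3LYP-D3(BJ)/def2-SVP in the gas phase that comes to 9.3 kcal/mol.

What does thermal energy do? The next quantity in the series is a barrier in enthalpy above the separated molecules at ωB97M-V/def2-TZVP//B3LYP-D3(BJ)/def2-SVP in the gas phase that comes to 8.5 kcal/mol.

What happens on going to free energy? The harmonic treatment yields a barrier in free energy (harmonic, 1 atm) above the separated molecules at ωB97M-V/def2-TZVP//B3LYP-D3(BJ)/def2-SVP in the gas phase that comes to 22.0 kcal/mol.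

How are the softest vibrations handled? When they are treated differently, the result is a barrier in free energy (low modes after Grimme, 1 atm) above the separated molecules at ωB97M-V/def2-TZVP//B3LYP-D3(BJ)/def2-SVP in the gas phase that comes to 22.7 kcal/mol.

To which concentration does such a free energy refer? The standard state of a free energy for dissolved species is the agreed reference concentration of one mole per litre, in place of the reference pressure used for a gas. Referred to that state, the saddle point shows a barrier in free energy (low modes after Grimme, 1 M) above the separated molecules at ωB97M-V/def2-TZVP//B3LYP-D3(BJ)/def2-SVP in the gas phase that comes to 20.8 kcal/mol.

From where else can the count begin? The two partners form a complex on the way to the saddle point, and that complex is a second zero. Taken from it, the step has a barrier in electronic energy above the complex of the two partners at ωB97M-V/def2-TZVP//B3LYP-D3(BJ)/def2-SVP in the gas phase that comes to 13.7 kcal/mol.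

What does the free energy look like from this second zero? The computed answer is a barrier in free energy (low modes after Grimme, 1 M) above the complex of the two partners at ωB97M-V/def2-TZVP//B3LYP-D3(BJ)/def2-SVP in the gas phase that comes to 15.5 kcal/mol.

How far apart do the two zeros lie at the level of the geometries? There, counted from the complex of the two partners the barrier in electronic energy at B3LYP-D3(BJ)/def2-SVP in the gas phase is 8.2 kcal/mol higher than counted from the separated molecules. The depth of the complex is no sharp number here: in a double-zeta basis close partners borrow each other's basis functions, and that lowers both the complex and the transition state by a few kcal/mol against the separated molecules.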